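A: What lay open to the forecaster were the structures, the bonds that change, the level and the medium; every number of the calculation lay hidden. Here is the step: `C(c1ccc(Cl)cc1Cl)c1nc2[c:6](n1CC(=O)NN)[cH:3][c:2]([N+](=O)[O-])cc2.[CH3:8]>>C1C=[C:2]([N+]([O-])=O)[C@@H:3]([CH3:8])[C:6]2N(CC(NN)=O)C(=NC=12)Cc1c(cc(Cl)cc1)Cl`. The step is an addition of a small carbon radical to a carbon of a six-membered aromatic ring.

B: Which atoms do we need from the drawing?

A: C8 is the carbon of the methyl radical. C3 carries a hydrogen on the six-membered ring of the substrate, between C2, which bears the nitro group, and C6, a ring-fusion carbon joined to a ring nitrogen. C3-C8 is the one bond that forms, and none breaks.

B: How did the forecaster reach a barrier?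

A: The forecaster reasoned that the methyl radical should behave as a slightly nucleophilic partner. It expected the nitro-bearing ring to accept that radical more readily than benzene would. It reasoned that spin should spread onto C2 and C6, with help from the nitro group and the ring nitrogen. The forecaster concluded that these effects should lower the electronic barrier.

B: And on the free energy scale?

A: The forecaster argued that joining two separate species should cost much translational and rotational entropy. It expected that cost to stand on top of the electronic barrier.

B: What about the forming bond?

A: The forecaster reasoned that an exothermic addition should have an early transition state. It expected C3-C8 to remain long there, beyond a normal single bond. It thought the nitro group might stretch that distance slightly.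

B: What does the calculation say?

A: Turning to the calculation, gas-phase free energy (298 K, 1 atm, low modes after Grimme) is meant, measured from the separate molecules, except where stated. The energies and structures were taken from OrbMol v2 (a neural network potential).

B: How high does the barrier lie?

A: The reactants face a 16.0 kcal/mol barrier. The blind forecast of 15.0 kcal/mol for the barrier lay 1.0 kcal/mol too low. The barrier belongs to one initial conformer.

B: What separates the two sides?

A: Between them lies a -9.5 kcal/mol reaction energy, between the isolated, relaxed molecules of the two sides.

B: How do the ring bonds beside C3 look?

A: The geometries give C3-C6 at 1.38 Å at the reactant end of the path, a C3-C6 distance of 1.40 Å at the saddle point and a C3-C6 distance of 1.49 Å at the path's product end. For the other ring bond, the same three pictures show C2-C3 of length 1.38 Å at the reactant end of the path, a C2-C3 distance of 1.40 Å in the transition state and a C2-C3 distance of 1.50 Å at the product end of the path.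

B: And the new bond itself?

A: The product side shows a C3-C8 distance of 1.55 Å at the path's end. The saddle point has C3-C8 at 2.25 Å at the transition state. The guess of 2.30 Å for C3-C8 ended up 0.05 Å too long. The potential was built to copy ωB97M-V/def2-TZVPD. To agree with DFT on similar steps, the energy of the separated reactants was raised by four tenths of a kcal/mol.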